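`C/C=[C:6](/N)[C:5](=[C:7](N)N)[NH2:9]`

Amino groups sit on all three carbons that react: one on C5, one on C6 and two on C7. C6 also carries, through a double bond, a carbon bearing a methyl group and one hydrogen, and C5 stands between C6 and C7. The step as drawn is `C/C=[C:6](/N)[C:5](=[C:7](N)N)[NH2:9]>>C/C=[C:6](/N)[C:7](N)(N)[C-:5]=[NH2+:9]`. A class means here the same pattern of bonds that form, break or change their order, between the same elements; its members are steps of two public data sets, computed anew.

What is the reactant? It is an open chain of five carbons with two double bonds, one between C5 and C7 at one end of the diene, the other between C6 and the carbon that bears the methyl group. It holds four amino groups, the one on C5 being N9, and as drawn it has neither a ring nor a formal charge.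

Which bonds change? C7-C6 forms and C5-C6 breaks. C5-N9 rises to a double bond, and C5-C7 drops to a single bond. C6 passes from C5 to the neighbouring C7, and it takes its amino group and its double bond with it. All four changes belong to this one step.

What do the reacting atoms form at the saddle point? Three of the four labelled atoms, C5, C6 and C7, form a ring there, and C5-N9 lies outside it.

What is new in the product? C7 bears two amino groups, C5 and C6, all through single bonds. C5 has C7 and N9 as its two neighbours and carries a formal negative charge. N9 has its two hydrogens and carries a formal positive charge, and the two formal charges cancel.

Barriers from the minimum at the reactant end of the path, in electronic energy, in the gas phase, on geometries optimised at B3LYP-D3(BJ)/def2-SVP.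

67.8 kcal/mol at B3LYP/def2-SVP, 67.4 kcal/mol at B3LYP-D3(BJ)/def2-SVP: this step's barrier moves by -0.4 kcal/mol between the two.

Eight of ten of the 116 steps of its class computed alike show a move between -0.6 kcal/mol and +0.3 kcal/mol, with a median of -0.1 kcal/mol: this step lies inside that span.

The class's median move, -0.1 kcal/mol, is small: what counts on a next step of this class computed alike is the allowance: the barrier at B3LYP/def2-SVP with the median added came within 0.5 kcal/mol of the barrier at B3LYP-D3(BJ)/def2-SVP in eight of ten or more of these steps.

For this step too the sum came within the allowance: 67.7 kcal/mol, 0.3 kcal/mol from its barrier at B3LYP-D3(BJ)/def2-SVP; without the median added the miss is 0.4 kcal/mol; this step is itself among the 116 steps counted.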